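You start with the groups at the reacting atoms, as drawn: `C/[CH:6]=[CH:2]\[C:7](=[O:3])[NH:8]C>>C[CH:6]([CH:2]=[C:7]=[O:3])[NH:8]C`. The class of this step gathers steps that start from one molecule, drawn from two public data sets and recomputed at one level, in each of which, as here, a carbon-nitrogen bond forms, a carbon-nitrogen bond breaks, a carbon-carbon single bond becomes a double bond and a carbon-carbon double bond becomes a single bond. The class takes in which changing bonds share an atom and leaves out all else in a structure; in size the members go up to 9 non-hydrogen atoms.

What do you have on the left? An open-chain amide. C7 carries O3 as its carbonyl oxygen and is bonded to N8, and N8 bears one hydrogen and a methyl group. What stands next to C7? C2, with one hydrogen, and C2 is double-bonded to C6, which bears one hydrogen and a methyl group. That places C6 two bonds from C7, with C2 between them. The double bond is drawn cis: C7 and the methyl group on C6 stand on the same side of C2-C6.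

Which bonds change? One bond breaks and one forms, both at N8: N8-C7 breaks and N8-C6 forms. Along the carbon chain, C2-C6 drops to a single bond and C7-C2 rises to a double bond. At the saddle point N8, C7, C2 and C6 form a ring of four atoms, and O3 lies outside it.

And what do you have on the right? A ketene. C7 now bears two double bonds, to C2 and to O3, and C6 now bears N8 as an amino group.

In this class one molecule passes through the saddle point; its barriers here are measured from the minimum at the reactant end of the path, at B3LYP-D3(BJ)/def2-SVP, gas phase, on that level's own geometries and harmonic frequencies. At absolute zero the vibrations still hold energy, the zero-point energy; its change up to the saddle point corrects the electronic barrier. In electronic energy the barrier is 58.1 kcal/mol, with zero-point energy 56.7 kcal/mol: this step's correction comes to -1.4 kcal/mol. In the 165 steps counted for this class the median correction is -1.8 kcal/mol, four in five from -2.9 kcal/mol to -1.1 kcal/mol; this step's correction lies inside that range. The rule to carry over: electronic barrier less 1.8 kcal/mol gives the barrier with zero-point energy, within 1.1 kcal/mol for at least four in five counted steps. Applied here the rule yields 56.3 kcal/mol, the calculation 56.7 kcal/mol; that leaves 0.4 kcal/mol, which is inside the margin.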